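`C[Si](C)(C)[N:1]=[N+:5]=[N-:4].C/[CH:8]=[CH:6]/C=O>>C[Si](C)(C)[N:1]1[N:5]=[N:4][C@@H:8](C)[C@@H:6]1C=O`

`C[Si](C)(C)[N:1]=[N+:5]=[N-:4].C/[CH:6]=[CH:8]/C>>C[Si](C)(C)[N:1]1[N:5]=[N:4][C@H:8](C)[C@H:6]1C`

Each of the two reactions drawn here, read from left to right, is a 1,3-dipolar cycloaddition of an azide to an alkene.

Same in both: the azide, trimethylsilyl azide, a chain of three nitrogens with the silicon on N1, the formal plus charge on N5 and the formal minus charge on N4. Same too: the partner is a trans alkene with its double bond between C6 and C8, and C8 carries a methyl group. Two new bonds form in each reaction, N1-C6 and N4-C8, both to the end nitrogens of the azide. N1-N5 drops to a single bond, and C6-C8 drops to a single bond. The one group changed is the one on C6. The formyl member has a formyl group there, making its alkene partner an unsaturated aldehyde. The methyl member has a methyl group there, making its partner an alkene with a methyl on each carbon. C6 is a reacting atom: the changed group sits directly on a carbon that gains a bond. Each product is a five-membered ring of N1, N5, N4, C8 and C6, with the silicon group on N1, the methyl on C8, and the formyl or methyl group on C6.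

All barriers here come from one level, B3LYP-D3(BJ)/def2-SVP, in the gas phase; the geometries come from B3LYP-D3(BJ)/def2-SVP for both kinds of energy, the harmonic frequencies from the same level; gaps of 1.0 kcal/mol or less are left uncalled; either member's barrier starts from the separated molecules; for the free energies every molecule counts as an ideal gas at 1 atm and 298.15 K; the free energy, unlike the electronic energy, counts that two separate molecules give up free motion to reach one saddle point. In electronic energy the calculation gives 14.1 kcal/mol for the formyl member and 17.8 kcal/mol for the methyl member; the formyl member's is the lower by 3.7 kcal/mol. In free energy the barrier is 29.3 kcal/mol for the formyl member and 31.0 kcal/mol for the methyl member, a gap of 1.7 kcal/mol with the formyl member as the lower. From electronic energy to free energy the formyl member's barrier moves by +15.2 kcal/mol and the methyl member's by +13.2 kcal/mol; the gap between the two, counted as the methyl member's barrier less the formyl member's, changes from +3.7 kcal/mol to +1.7 kcal/mol, by 2.0 kcal/mol. Taking the counted pairs of the class together, 490 pairs of 505 reactions, the median size of a barrier's move is 13.8 kcal/mol, that of a gap's move 0.5 kcal/mol; 1.0 kcal/mol or less holds for eight of ten gaps; 278 of the pairs have a gap that is called in electronic energy: in free energy the order is kept in 222 of these, turned round in none and too close to call in 56; this pair is one of those counted. As for a further pair of this class, the gap in free energy is usually found within 1.0 kcal/mol of the gap in electronic energy; the barriers themselves move at least twice as far: 13.8 kcal/mol in the median against 0.5 kcal/mol; what is counted is how the change of the kind of energy carries through a pair, not the error of the harmonic treatment. Worked on this pair: a move of 2.0 kcal/mol, beyond the 1.0 kcal/mol that eight of ten keep; the order of the two holds, with the formyl member the lower in electronic energy as in free energy.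

How often such an estimate holds was counted on some computed cases of the class; for further cases it may hold less often.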